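`Fc1cccc([C:3]([S:1][CH2:9][CH:6]=[CH2:4])=[CH2:7])c1`

Notes to self, thio-Claisen case. The six atoms where the bonds change are S1, C3, C7, C4, C6 and C9. In the reactant `Fc1cccc([C:3]([S:1][CH2:9][CH:6]=[CH2:4])=[CH2:7])c1` they make an open chain: C7 is the methylene end of the vinyl group on C3, C3 also carries the fluorophenyl ring and S1, S1 is tied to the allyl methylene C9, and C9 goes on through C6 to the terminal C4. The product is `Fc1cccc([C:3](=[S:1])[CH2:7][CH2:4][CH:6]=[CH2:9])c1`.

Reading the drawn structures: C7-C4 forms, joining the two chain ends. S1-C9 breaks. C3-S1 rises to a double bond, which gives the thioketone. C9-C6 rises to a double bond, the new terminal alkene. C7-C3 drops to a single bond, and C6-C4 drops to a single bond. One bond forms, one breaks, and four change order, all in the same step. At the saddle point the reacting atoms close a ring of six atoms, and its shape is a chair. The aryl ring and its fluorine keep their bonds throughout.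

Bookkeeping before any energy: barriers are counted from the reactant at its lowest located minimum; unless something else is named they are given in electronic energy, in the gas phase, at B3LYP-D3(BJ)/def2-SVP. The saddle point and the minima on both sides were optimised there; the other levels are single points on those structures.

Questions to carry along. How high is the barrier at the geometry's own level? What do the other two levels make of the same step, and by how much does each differ? What is the reaction energy in each case?

At the geometry's own level the calculation gives an 18.9 kcal/mol barrier in electronic energy above the reactant at its lowest located minimum at B3LYP-D3(BJ)/def2-SVP in the gas phase. The product side comes with a reaction energy of -4.8 kcal/mol in electronic energy between the separate, relaxed molecules of the two sides at B3LYP-D3(BJ)/def2-SVP in the gas phase.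

Next level, a single point. Here I get a 21.6 kcal/mol barrier in electronic energy above the reactant at its lowest located minimum at M06-2X/6-31G(d)//B3LYP-D3(BJ)/def2-SVP in the gas phase. Set against the starting level, in electronic energy in the gas phase, the change from B3LYP-D3(BJ)/def2-SVP to M06-2X/6-31G(d)//B3LYP-D3(BJ)/def2-SVP raises the barrier, counted from the reactant at its lowest located minimum, by 2.7 kcal/mol. For the two sides this comes with a reaction energy of -4.7 kcal/mol in electronic energy between the separate, relaxed molecules of the two sides at M06-2X/6-31G(d)//B3LYP-D3(BJ)/def2-SVP in the gas phase.

Third level, again a single point. The step now has a 25.3 kcal/mol barrier in electronic energy above the reactant at its lowest located minimum at ωB97X-D/6-311+G(d,p)//B3LYP-D3(BJ)/def2-SVP in the gas phase. The two sides are separated by a reaction energy of -4.2 kcal/mol in electronic energy between the separate, relaxed molecules of the two sides at ωB97X-D/6-311+G(d,p)//B3LYP-D3(BJ)/def2-SVP in the gas phase. For the comparison with the geometry's own level, in electronic energy in the gas phase, the change from B3LYP-D3(BJ)/def2-SVP to ωB97X-D/6-311+G(d,p)//B3LYP-D3(BJ)/def2-SVP raises the barrier, counted from the reactant at its lowest located minimum, by 6.4 kcal/mol.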